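`Br/[CH:8]=[CH:9]/[CH:7]=[CH2:3].COC(=O)[C:2](CO)=[CH2:6]`

Notes to self. The ring to keep in view is the one of six reacting atoms at the saddle point, C8, C9, C7, C3, C6 and C2, in this step: `Br/[CH:8]=[CH:9]/[CH:7]=[CH2:3].COC(=O)[C:2](CO)=[CH2:6]>>COC(=O)[C@@:2]1(CO)[C@@H:8](Br)[CH:9]=[CH:7][CH2:3][CH2:6]1`. The step drawn here, read from left to right, is a Diels-Alder reaction.

Reading the structures first. In `[CH2:3]=[CH:7]/[CH:9]=[CH:8]/Br` the bromine stands on C8, at one end of the chain C8, C9, C7, C3, and C3 is the methylene end at the other. In `[CH2:6]=[C:2](CO)C(=O)OC` C2 bears the ester group and a hydroxymethyl group, and C6 is the methylene end of its double bond. Two bonds form: C3-C6 is one new bond, C8-C2 the other. C3-C7 drops to a single bond, as do C9-C8 and C6-C2, and C7-C9 rises to a double bond. That leaves `COC(=O)[C@:2]1(CO)[CH2:6][CH2:3][CH:7]=[CH:9][C@@H:8]1Br`, a ring of six carbons with its double bond between C9 and C7. C2 and C8 are neighbours in that ring, one with the ester and hydroxymethyl groups, the other with the bromine.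

The saddle point is endo, with the ester's carbonyl group s-cis to the C6-C2 double bond. It and the minima on both sides were optimised at B3LYP-D3(BJ)/def2-SVP in the gas phase, and every other level here is a single point on those geometries. What do I want to have on record for later? How high is the barrier at the geometry's own level? Which way does each other level shift it, and by how much? Where does the reaction energy stand at each level? The level is B3LYP-D3(BJ)/def2-SVP in the gas phase, the energies are given in electronic energy and a barrier is counted from the separated molecules, unless something else is named.

Shifts come first, one functional after another and one basis set after another. The first single point is this one: in electronic energy in the gas phase, the change from B3LYP-D3(BJ)/def2-SVP to B3LYP/6-31G(d)//B3LYP-D3(BJ)/def2-SVP raises the barrier, counted from the separated molecules, by 13.2 kcal/mol. The basis set alone changes next: in electronic energy in the gas phase, the change from B3LYP-D3(BJ)/def2-SVP to B3LYP-D3(BJ)/def2-TZVP//B3LYP-D3(BJ)/def2-SVP raises the barrier, counted from the separated molecules, by 6.1 kcal/mol. Then a second functional, on the basis set of the geometry's own level: in electronic energy in the gas phase, the change from B3LYP-D3(BJ)/def2-SVP to PBE0-D3(BJ)/def2-SVP//B3LYP-D3(BJ)/def2-SVP lowers the barrier, counted from the separated molecules, by 1.5 kcal/mol. That second functional on the other basis set: in electronic energy in the gas phase, the change from B3LYP-D3(BJ)/def2-SVP to PBE0-D3(BJ)/def2-TZVP//B3LYP-D3(BJ)/def2-SVP raises the barrier, counted from the separated molecules, by 3.5 kcal/mol. A third functional closes the series: in electronic energy in the gas phase, the change from B3LYP-D3(BJ)/def2-SVP to ωB97X-D/def2-SVP//B3LYP-D3(BJ)/def2-SVP raises the barrier, counted from the separated molecules, by 4.7 kcal/mol.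

Only now the barriers themselves, in the same order of levels, with the geometry's own level at the head. Level after level on the same structures (the saddle point and the minima on both sides, from B3LYP-D3(BJ)/def2-SVP), the barrier in electronic energy above the separated molecules in the gas phase reads 7.8 kcal/mol at B3LYP-D3(BJ)/def2-SVP, 21.0 kcal/mol at B3LYP/6-31G(d), 13.9 kcal/mol at B3LYP-D3(BJ)/def2-TZVP, 6.3 kcal/mol at PBE0-D3(BJ)/def2-SVP, 11.3 kcal/mol at PBE0-D3(BJ)/def2-TZVP and 12.5 kcal/mol at ωB97X-D/def2-SVP.

Now the reaction energies, in that order again, for the two drawn sides of the step. The calculation starts from a reaction energy that comes to -48.6 kcal/mol between the separate, relaxed molecules of the two sides, in electronic energy at B3LYP-D3(BJ)/def2-SVP in the gas phase. Next stands a reaction energy that comes to -35.8 kcal/mol between the separate, relaxed molecules of the two sides, in electronic energy at B3LYP/6-31G(d)//B3LYP-D3(BJ)/def2-SVP in the gas phase. The basis set change gives a reaction energy that comes to -39.1 kcal/mol between the separate, relaxed molecules of the two sides, in electronic energy at B3LYP-D3(BJ)/def2-TZVP//B3LYP-D3(BJ)/def2-SVP in the gas phase. The second functional gives a reaction energy that comes to -58.0 kcal/mol between the separate, relaxed molecules of the two sides, in electronic energy at PBE0-D3(BJ)/def2-SVP//B3LYP-D3(BJ)/def2-SVP in the gas phase. On its other basis set comes a reaction energy that comes to -49.8 kcal/mol between the separate, relaxed molecules of the two sides, in electronic energy at PBE0-D3(BJ)/def2-TZVP//B3LYP-D3(BJ)/def2-SVP in the gas phase. The third functional closes with a reaction energy that comes to -54.6 kcal/mol between the separate, relaxed molecules of the two sides, in electronic energy at ωB97X-D/def2-SVP//B3LYP-D3(BJ)/def2-SVP in the gas phase.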